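Look at the drawn step and name the bonds that have to change: `CC(C)/[CH:8]=[S+:2]/[O-:3].CC(C)(C)[C:1]#[CH:9]>>CC(C)[C@H:8]1[S:2][O:3][C:1](C(C)(C)C)=[CH:9]1`. Two bonds form, C8-C9 and O3-C1. C8-S2 drops to a single bond. C9-C1 starts as the triple bond of the alkyne and stands in the product as the ring double bond. What do you read off the right-hand side? A ring of five atoms: C8, S2, O3, C1 and C9, with the isopropyl group on C8 and the tert-butyl group on C1. The step drawn here, read from left to right, is a 1,3-dipolar cycloaddition of a sulfine (a thiocarbonyl oxide) to an alkyne.

The calculation located the saddle point and the minima on both sides at B3LYP-D3(BJ)/def2-SVP in the gas phase. At that saddle point the reacting atoms form a ring of five atoms. Every other level you meet below is a single point on those same geometries. Two questions are open. How high is the barrier at the level of the geometry? And how far does that number differ at each of the other levels?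

For the energies of this step, barriers are counted from the separated molecules; unless something else is named they are given in electronic energy, in the gas phase, at B3LYP-D3(BJ)/def2-SVP. Take the differences before the barriers, and take them name by name. Stay for a moment with the family of the geometry's own functional. Going from B3LYP-D3(BJ)/def2-SVP to B3LYP/def2-SVP//B3LYP-D3(BJ)/def2-SVP, in electronic energy in the gas phase, raises the barrier, counted from the separated molecules, by 8.6 kcal/mol. Now keep that functional and change the basis set: going from B3LYP-D3(BJ)/def2-SVP to B3LYP-D3(BJ)/def2-TZVP//B3LYP-D3(BJ)/def2-SVP, in electronic energy in the gas phase, raises the barrier, counted from the separated molecules, by 8.7 kcal/mol. Then you change the functional itself, and you take its two basis sets in turn. With the first of them, going from B3LYP-D3(BJ)/def2-SVP to M06-2X/6-311+G(d,p)//B3LYP-D3(BJ)/def2-SVP, in electronic energy in the gas phase, raises the barrier, counted from the separated molecules, by 6.2 kcal/mol. With the second, going from B3LYP-D3(BJ)/def2-SVP to M06-2X/def2-TZVP//B3LYP-D3(BJ)/def2-SVP, in electronic energy in the gas phase, raises the barrier, counted from the separated molecules, by 11.4 kcal/mol. A third functional remains. Going from B3LYP-D3(BJ)/def2-SVP to ωB97X-D/6-311+G(d,p)//B3LYP-D3(BJ)/def2-SVP, in electronic energy in the gas phase, raises the barrier, counted from the separated molecules, by 8.7 kcal/mol.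

Now for the barriers themselves, in the same order of levels. With the saddle point and the minima on both sides kept as optimised at B3LYP-D3(BJ)/def2-SVP, the barrier in electronic energy above the separated molecules in the gas phase comes to 8.5 kcal/mol at B3LYP-D3(BJ)/def2-SVP, 17.1 kcal/mol at B3LYP/def2-SVP, 17.2 kcal/mol at B3LYP-D3(BJ)/def2-TZVP, 14.7 kcal/mol at M06-2X/6-311+G(d,p), 19.9 kcal/mol at M06-2X/def2-TZVP and 17.2 kcal/mol at ωB97X-D/6-311+G(d,p).

What about the two ends of the path, the relaxed molecules on each side? Keep the same order of levels here as well. You begin with a reaction energy of -68.4 kcal/mol in electronic energy between the separate, relaxed molecules of the two sides at B3LYP-D3(BJ)/def2-SVP in the gas phase. Next stands a reaction energy of -59.4 kcal/mol in electronic energy between the separate, relaxed molecules of the two sides at B3LYP/def2-SVP//B3LYP-D3(BJ)/def2-SVP in the gas phase. The step then carries a reaction energy of -47.9 kcal/mol in electronic energy between the separate, relaxed molecules of the two sides at B3LYP-D3(BJ)/def2-TZVP//B3LYP-D3(BJ)/def2-SVP in the gas phase. The second functional gives a reaction energy of -65.0 kcal/mol in electronic energy between the separate, relaxed molecules of the two sides at M06-2X/6-311+G(d,p)//B3LYP-D3(BJ)/def2-SVP in the gas phase. Its other basis set gives a reaction energy of -54.7 kcal/mol in electronic energy between the separate, relaxed molecules of the two sides at M06-2X/def2-TZVP//B3LYP-D3(BJ)/def2-SVP in the gas phase. The third functional closes the round with a reaction energy of -62.6 kcal/mol in electronic energy between the separate, relaxed molecules of the two sides at ωB97X-D/6-311+G(d,p)//B3LYP-D3(BJ)/def2-SVP in the gas phase.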